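The groups at the reacting atoms can be read straight off the reaction as drawn, `CCC[C:5]1([C:6](=O)[N:3]=[N+:2]=[N-:1])CC1>>CCC[C:5]1([N:3]=[C:6]=O)CC1.[N:2]#[N:1]`. C5 bears four carbon neighbours and no hydrogen: the unbranched propyl chain, the two methylene carbons of its ring, and C6. C6 is a carbonyl carbon, with an unlabelled oxygen doubly bonded to it and N3 as its remaining neighbour. N3 carries no further group beyond the azide chain that it opens. In that chain N2 bears the formal positive charge and N1 the formal negative charge. The reactant holds one three-membered ring of carbon atoms, and the isocyanate product holds the same ring.

As drawn, from left to right, this step is a Curtius rearrangement.

The reactant `CCC[C:5]1([C:6](=O)[N:3]=[N+:2]=[N-:1])CC1` is an acyl azide, and the products are the isocyanate `CCC[C:5]1([N:3]=[C:6]=O)CC1` and dinitrogen, `[N:2]#[N:1]`. Between these ends, one bond forms and two break. C5-N3 forms, and the ring carbon C5 ends up bound to nitrogen. C5-C6 breaks, and the carbonyl carbon leaves the ring carbon. N3-N2 breaks, and the pair N2 and N1 departs as a separate molecule. Two further bonds change in order. C6-N3 rises to a double bond. C6 keeps its oxygen, and in the product it stands between two double bonds, one to N3 and one to that oxygen. N2-N1, drawn as a double bond in the reactant, is the triple bond of dinitrogen in the product.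

The propyl chain and the ring are drawn unchanged on both sides of the arrow. Around C5 the one difference is the neighbour: N3 in place of C6. The drawn ends fix which bonds change, but they are silent on how far each has changed at any point between them, and on the energy of that path. A path was followed from the saddle point down to both ends, and it carries the three forming and breaking bonds from the reactant to the products. How far have those three bonds come at the saddle point, and where does that stand among steps of the same class?

A bond's progress is the share made of its change in Wiberg bond order from end to end of the path; the energies, electronic, in the gas phase, at B3LYP-D3(BJ)/def2-SVP, count from the minimum at the reactant end of the path. The step has a barrier of 39.2 kcal/mol and a reaction energy of -44.1 kcal/mol. The saddle point in numbers: C5-N3 2.17 Å (bond order 0.17), C5-C6 1.57 Å (bond order 0.78) and N3-N2 1.79 Å (bond order 0.49). On the mean the three forming and breaking bonds have come 35% of their way at the saddle point; the 165 steps of its class computed alike show a median of 35%, eight of ten between 33% and 36%: this step lies at that median. Of these steps the half with a reaction energy of -47.7 kcal/mol or under has its saddle points at a median of 35%, the other half at 35%: within a point of each other: in this class the two halves do not part; this step is of the less downhill half. Its class beside two others computed alike, in the order of their median reaction energies; each gives that median and the median of how far the bonds have come at the saddle points: this step's own class, 165 steps: -47.7 kcal/mol, 35%; 614 steps of the kind a hetero-Diels-Alder reaction of a diene with a heterodienophile: -15.4 kcal/mol, 43%; 32 steps of the kind a [2+2] cycloreversion of a cyclobutanone to a ketene and an alkene: +22.7 kcal/mol, 52%. Eight of ten or more of the steps of this step's class keep within 2 points of its median; allow for as much on a next step of the class. On the same geometries the more reliable ωB97M-V/def2-TZVP gives this step a barrier of 30.7 kcal/mol and a reaction energy of -52.1 kcal/mol. At ωB97M-V/def2-TZVP the median reaction energy for this step's class would be about -56 kcal/mol in place of -47.7 kcal/mol.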